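One starting structure, `CS[C:9](=[S:7])[O:3][C:10](C)([CH3:6])[CH2:2]C1CC1`, and two ways to leave it: that is the fork. Read the drawing with care. The carbon bonded to the single-bonded oxygen carries two methyl groups and a methylene group, and the methylene group carries a cyclopropane ring. On the other side of that oxygen stands C9, which bears a methylthio group and a sulfur, S7, joined by a double bond. What has to be known first is which hydrogen goes to S7, and the drawing offers two kinds.

The methyl hydrogen path is `CS[C:9](=[S:7])[O:3][C:10](C)(CC1CC1)[CH3:6]>>CS[C:9]([SH:7])=[O:3].C[C:10](CC1CC1)=[CH2:6]`. Here H6 leaves C6, a methyl carbon on C10, and ends on S7. H6-S7 forms, H6-C6 breaks and C10-O3 breaks. C6-C10 rises to a double bond, O3-C9 rises to a double bond and C9-S7 drops to a single bond.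

The methylene hydrogen path is `CS[C:9](=[S:7])[O:3][C:10](C)(C)[CH2:2]C1CC1>>CS[C:9]([SH:7])=[O:3].C[C:10](C)=[CH:2]C1CC1`. Now H2 leaves C2, the methylene carbon that holds the ring, and ends on S7 as well. H2-S7 forms, H2-C2 breaks, C10-O3 breaks again and C2-C10 rises to a double bond. O3-C9 and C9-S7 change as on the other path.

The two paths share one product, `CSC(=O)S`. The alkene differs: `C=C(C)CC1CC1` on one path, `CC(C)=CC1CC1` on the other. On each path the reacting atoms form a ring of six atoms at the transition state.

By bond order is meant the Wiberg bond order in the IAO basis, by charge the IAO charge, at B3LYP-D3(BJ)/def2-SVP. Three things are open. How long are the changing bonds at each transition state? How high does each saddle point lie above the shared reactant? Can the two heights be told apart at all?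

A drawing gives no distances, and the optimised structures must supply them. The saddle point of the methyl hydrogen path has 1.91 Å for H6-S7 and 1.20 Å for H6-C6 and 2.23 Å for C10-O3 at the transition state of the methyl hydrogen path. Its counterpart on the methylene hydrogen path has 1.94 Å for H2-S7 and 1.19 Å for H2-C2 and 2.25 Å for C10-O3 at the transition state of the methylene hydrogen path.

Distances leave the energy open. The setting, unless another is named: electronic energy, ωB97M-V/def2-TZVP//B3LYP-D3(BJ)/def2-SVP, the gas phase, with a barrier measured from the reactant at its lowest located minimum. For the two paths, the calculation finds that the barrier in electronic energy above the reactant at its lowest located minimum at ωB97M-V/def2-TZVP//B3LYP-D3(BJ)/def2-SVP in the gas phase on the methylene hydrogen path, 32.6 kcal/mol, and that on the methyl hydrogen path, 32.8 kcal/mol, are about the same.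

How wide is the gap between them? The barrier in electronic energy above the reactant at its lowest located minimum at ωB97M-V/def2-TZVP//B3LYP-D3(BJ)/def2-SVP in the gas phase of the methyl hydrogen path and that of the methylene hydrogen path lie 0.2 kcal/mol apart, which counts as about the same. Does that gap allow a verdict? The methylene hydrogen path and the methyl hydrogen path lie too close to name a winner.

What, then, sets the two saddle points apart? The part of the ring they share comes up for inspection, and the two paths are about the same in the C10-O3 distance, the charge on C10 and the charge on O3, all at the transition state.

How does C10-O3 stand beside the two bonds that carry the hydrogen? At the transition state of the methyl hydrogen path, H6-S7 is less advanced than C10-O3, and at the transition state of the methyl hydrogen path, H6-C6 is less advanced than C10-O3. The same question, put to the other saddle point, has this answer: at the transition state of the methylene hydrogen path, H2-S7 is less advanced than C10-O3, and at the transition state of the methylene hydrogen path, C10-O3 is further along than H2-C2. Where along the path do these points stand? The transition state is central in both paths.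

The carbon that gives up the hydrogen is a different atom in each case, a methyl carbon or the carbon that holds the ring. What charges do the atoms of the moving hydrogen carry? The methyl hydrogen path shows C6 with a charge of -0.40 e at the transition state of the methyl hydrogen path, H6 with a charge of 0.18 e and S7 with a charge of -0.22 e. The methylene hydrogen path shows C2 with a charge of -0.25 e at the transition state of the methylene hydrogen path, H2 with a charge of 0.17 e and S7 with a charge of -0.24 e.

The two alkenes are different molecules, and the ends of the paths need their own check. Here the calculation has it that the reaction energy in electronic energy between the separate, relaxed molecules of the two sides at ωB97M-V/def2-TZVP//B3LYP-D3(BJ)/def2-SVP in the gas phase on the methylene hydrogen path, 11.1 kcal/mol, is lower than that on the methyl hydrogen path, 12.8 kcal/mol.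

One check remains: how do the barriers stand at the level of the optimised structures? In that case, the barrier in electronic energy above the reactant at its lowest located minimum at B3LYP-D3(BJ)/def2-SVP in the gas phase on the methylene hydrogen path, 26.8 kcal/mol, and that on the methyl hydrogen path, 27.3 kcal/mol, are about the same.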